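`CCC[C:4]#[N+:2][S-:1].c1cc([C:7]#[CH:8])ccn1>>CCC[c:4]1[n:2][s:1][c:7](-c2ccncc2)[cH:8]1`

`COC(=O)C[C:4]#[N+:2][S-:1].c1cc([C:7]#[CH:8])ccn1>>COC(=O)C[c:4]1[n:2][s:1][c:7](-c2ccncc2)[cH:8]1`

Read from left to right, both reactions drawn here are of one class: each is a 1,3-dipolar cycloaddition of a nitrile sulfide to an alkyne.

Same in both: the alkyne partner, a pyridine ring carrying a terminal alkyne on the carbon opposite the ring nitrogen. C7 is the alkyne carbon bonded to that ring, and C8 is the terminal one, which carries the hydrogen. The reacting end of the other partner is also the same: a nitrile sulfide, drawn with C4 triply bonded to N2, a formal positive charge on N2, and S1 bonded to N2 with a formal negative charge. In both reactions two bonds form, C4-C8 and S1-C7, and as drawn none breaks. C4-N2, triple in the nitrile sulfide, and C8-C7, triple in the alkyne, both end up as bonds of the new ring.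

Now the one change. In the propyl member, C4 carries a straight three-carbon chain. In the (methoxycarbonyl)methyl member, C4 carries a methylene group bonded to a methyl ester. This varied group sits directly on C4, an atom that gains a bond in the reaction.

Each product is an isothiazole, a five-membered ring with sulfur and nitrogen bonded to each other. Its ring atoms run S1, N2, C4, C8, C7. C7 carries the pyridine ring, C4 carries the varied group, and C8 keeps its hydrogen.

The barriers are given at B3LYP-D3(BJ)/def2-SVP, in the gas phase, all of them; both kinds of energy are computed on one set of geometries, optimised at B3LYP-D3(BJ)/def2-SVP, with the harmonic frequencies from there; the two barriers have the same kind of zero: the separated molecules; a gap is called only where it is larger than 1.0 kcal/mol; a zero-point-corrected energy holds the electronic energy and the zero-point energy of the harmonic vibrations.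

The barriers in electronic energy are 5.3 kcal/mol for the propyl member and 3.7 kcal/mol for the (methoxycarbonyl)methyl member; the (methoxycarbonyl)methyl member's is the lower by 1.6 kcal/mol.

In the zero-point-corrected energy one finds a barrier of 5.7 kcal/mol for the propyl member and of 4.4 kcal/mol for the (methoxycarbonyl)methyl member; the (methoxycarbonyl)methyl member's is the lower by 1.3 kcal/mol.

The propyl member's barrier moves by +0.4 kcal/mol from electronic energy to the zero-point-corrected energy, the (methoxycarbonyl)methyl member's by +0.7 kcal/mol; with its sign, as the (methoxycarbonyl)methyl member's barrier less the propyl member's, the gap reads -1.6 kcal/mol and then -1.3 kcal/mol: a move of 0.3 kcal/mol.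

Among 312 counted pairs that 247 reactions of the class form, a barrier's move has a median size of 0.4 kcal/mol, a gap's move one of 0.1 kcal/mol, and eight of ten gaps move by no more than 0.3 kcal/mol; where the gap is called in electronic energy, in 99 pairs, the order holds in the zero-point-corrected energy in 96, turns in none and is too close to call in 3; the count takes in this pair too.

If a further pair of this class is in question, the gap in electronic energy carries over to the zero-point-corrected energy as it is, within 0.3 kcal/mol in eight cases of ten; a single barrier is another matter: its median move, 0.4 kcal/mol, is at least twice the gap's, 0.1 kcal/mol; these numbers are on the change of the kind of energy alone, not on how true the harmonic treatment is.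

With 0.3 kcal/mol, the move of this pair's gap lies within the allowance of 0.3 kcal/mol; the (methoxycarbonyl)methyl member has the lower barrier in electronic energy and in the zero-point-corrected energy alike: the order holds.

How often such an estimate holds was counted on some computed cases of the class; for further cases it may hold less often.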